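At the reactant end of the path no bond has started to change, and the two molecules are those on the left of the arrow: `COC(=O)[C:4](C#N)=[N+:2]=[N-:3].CS[CH:5]=[CH2:7]>>COC(=O)[C@@:4]1(C#N)[N:2]=[N:3][CH2:7][C@@H:5]1SC`. The step drawn here, read from left to right, is a 1,3-dipolar cycloaddition of a diazo compound to an alkene.

The diazo compound is `COC(=O)[C:4](C#N)=[N+:2]=[N-:3]`. Its carbon C4 carries the methyl ester group and the cyano group, and it has no hydrogen. C4 is joined by a double bond to N2, and N2 by a double bond to the terminal nitrogen N3. As drawn, N2 bears the positive formal charge and N3 the negative one. The alkene is `[CH2:7]=[CH:5]SC`, methyl vinyl sulfide. Its double bond runs between C5 and C7. C5 bears one hydrogen and the methylthio group, attached through sulfur, while C7 is a methylene end with two hydrogens and no other group.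

Reading across the arrow, two bonds form. C4-C5 forms between the carbon bearing the ester and cyano groups and the carbon bearing the methylthio group. N3-C7 forms between the terminal nitrogen and the methylene end. C4-N2 drops to a single bond, and C5-C7 drops to a single bond. The bond between N2 and N3 is drawn double on both sides of the arrow, and the formal charges of the diazo unit are absent from the drawn product. Every atom on the left appears again on the right.

The product is `COC(=O)[C@@:4]1(C#N)[N:2]=[N:3][CH2:7][C@@H:5]1SC`, with a five-membered ring that runs from C4 through N2, N3, C7 and C5 back to C4. In it, C4 has four neighbours: the ester carbon, the cyano carbon, N2 and C5. C5 has the sulfur of the methylthio group, one hydrogen, C7 and C4 as its neighbours. Both C4 and C5 are drawn with a defined configuration. The two carbons joined by C4-C5 thus both carry groups beyond hydrogen, whereas C7, joined to N3, carries only hydrogens.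

At the saddle point the reacting atoms C4, N2, N3, C7 and C5 form a ring of five atoms. How far along their way are C4-C5 and N3-C7 at that point?

A bond's progress is the share made of its change in Wiberg bond order from end to end of the path; the energies, electronic, in the gas phase, at B3LYP-D3(BJ)/def2-SVP, count from the complex of the two partners. This step's barrier is 22.5 kcal/mol and its reaction energy -11.2 kcal/mol. The saddle point has C4-C5 at 2.41 Å (bond order 0.26) and N3-C7 at 1.95 Å (bond order 0.50). On the mean the two forming bonds have come 39% of their way at the saddle point; the 657 steps of its class computed alike show a median of 34%, eight of ten between 27% and 39%: this step lies at the upper edge of that span, within a point of its end. Of these steps the half with a reaction energy of -23.3 kcal/mol or under has its saddle points at a median of 32%, the other half at 37%: in this class the bonds have come less far at the saddle points of the more downhill steps; this step is of the less downhill half. From class to class: of the 87 classes computed alike, the third whose median reaction energies are the most downhill (-107.9 kcal/mol to -31.5 kcal/mol) has its classes' saddle points at a median of 27%, the middle third 39%, the third at the uphill end (-9.5 kcal/mol to +39.7 kcal/mol) 51%; this step's class, at -23.3 kcal/mol, is of the middle third; for related steps textbooks know this direction, the more downhill the earlier the saddle point, as the Hammond postulate. Within 7 points of the median of this step's class: there lie eight of ten or more of its steps, and so much a next step of the class has to allow for; less far the more downhill that next step is. With the geometries unchanged, a better level, ωB97M-V/def2-TZVP, gives this step a reaction energy of -20.1 kcal/mol. At ωB97M-V/def2-TZVP the median reaction energy for this step's class would be about -31 kcal/mol in place of -23.3 kcal/mol.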